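`C[n:5]1[n:2][n:4][c:9](-c2ccccc2C2OCCO2)[n:6]1`

The bonds at stake here are C9-N4, N5-N2, C9-N6 and N2-N4, all four of them in the ring on the left of this scheme: `C[n:5]1[n:2][n:4][c:9](-c2ccccc2C2OCCO2)[n:6]1>>C[N-:5][N+:6]#[C:9]c1ccccc1C1OCCO1.[N:2]#[N:4]`.

The step drawn here, read from left to right, is a loss of dinitrogen from a 2,5-disubstituted tetrazole to a nitrile imine.

The starting material is read by walking round its tetrazole ring. The ring has five members: four nitrogens, N5, N2, N4 and N6, and one carbon, C9. Going round, N5 is joined to N2, N2 to N4, N4 to C9, C9 to N6, and N6 closes back on N5. N5 carries a methyl group. C9 carries a benzene ring. N2, N4 and N6 carry no substituent. On the benzene ring, the carbon next door to the one attached to C9 carries a dioxolane ring, five-membered, with two oxygens and two methylene groups. It is joined through the carbon between the two oxygens, and that carbon keeps one hydrogen. A chemist at the bench reads this group as a protected aldehyde. None of its bonds is on the list of changes, and none of the benzene ring's bonds is either.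

Now the changes. C9-N4 breaks, and N5-N2 breaks. These two cuts lift N2 and N4 out of the ring as a separate molecule, and N2-N4 rises to a triple bond in dinitrogen. The other product is an open chain. In it, C9-N6 rises to a triple bond, N6 bears a formal positive charge, and N5, still holding its methyl group and its link to N6, bears a formal negative charge.

Counted from the reactant at its lowest located minimum; in this class one molecule passes through the saddle point; all at B3LYP-D3(BJ)/def2-SVP in the gas phase, the geometries and harmonic frequencies too.

The energy that vibrations keep at absolute zero, the zero-point energy, differs between starting point and saddle point: that difference is added.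

42.5 kcal/mol in electronic energy, 38.7 kcal/mol with zero-point energy: a correction of -3.8 kcal/mol.

In the 197 reactions counted for this class the median correction is -3.7 kcal/mol, four in five from -3.9 kcal/mol to -3.6 kcal/mol.

Taking 3.7 kcal/mol off the electronic barrier of each of these reactions gave the one with zero-point energy to within 0.2 kcal/mol in at least four cases in five: the margin to keep.

42.5 kcal/mol less 3.7 kcal/mol leaves 38.8 kcal/mol; computed: 38.7 kcal/mol; the gap, 0.1 kcal/mol, lies inside the margin.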